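The reactant end of the path holds the two partners of the reaction `C/[N:9]=[N+:2](\C)[N-:8]C(=O)C(F)(F)F.COC[CH:6]=[CH2:1]>>COC[C@@H:6]1[N:8](C(=O)C(F)(F)F)[N:2](C)[N:9](C)[CH2:1]1`. The step drawn here, read from left to right, is a 1,3-dipolar cycloaddition of an azimine to an alkene.

The structures can be read in some detail. The azimine is a chain of three nitrogens. N9 carries a methyl group and is double-bonded to N2, the middle atom of the chain. N2 carries a second methyl group and the formal positive charge. N8, at the other end of the chain, carries the formal negative charge and the trifluoroacetyl group, a carbonyl joined to a trifluoromethyl group. The alkene is simpler: C1 is a methylene end, and C6 bears one hydrogen and the methoxymethyl group.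

The drawing pairs N9 with C1 and N8 with C6, so each end of the nitrogen chain takes one alkene carbon. Two bonds form, N9-C1 and N8-C6. In the same step N9-N2 drops to a single bond, and C1-C6 drops to a single bond. The drawn product, `COC[C@H]1CN(C)N(C)N1C(=O)C(F)(F)F`, contains a five-membered ring of three nitrogens and two carbons, and it carries no formal charges. Its three nitrogens each keep their substituent from the azimine, and the methoxymethyl group stays on its ring carbon.

This discussion concerns one path, which passes through an exo transition state. The path has a single stage. Two conventions apply to everything that comes next. What follows is electronic energy at B3LYP-D3(BJ)/def2-SVP in the gas phase wherever nothing else is named, with each barrier counted from the complex of the two partners. Bond orders are Wiberg bond orders in the IAO basis and charges are IAO charges.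

The atoms to watch are the pairs N9 and C1, and N8 and C6. How far apart do they stand partway up the climb? 26% into the stretch of the path in which the bonds change, the electronic energy at B3LYP-D3(BJ)/def2-SVP in the gas phase stands at 7.7 kcal/mol above the complex of the two partners; N9-C1 is 2.37 Å long (bond order 0.16), N8-C6 is 2.48 Å long (0.11).

Where does the transition state lie? The transition state lies at 51% of the stretch of the path in which the bonds change. Its position can also be described in terms of the bonds themselves: judged by how far the bond changes have come, the transition state is early.

How high is the saddle point? The climb to it amounts to an 11.7 kcal/mol barrier in electronic energy above the complex of the two partners at B3LYP-D3(BJ)/def2-SVP in the gas phase. For the same geometry the calculation also gives an 18.3 kcal/mol barrier in electronic energy above the complex of the two partners at ωB97M-V/def2-TZVP//B3LYP-D3(BJ)/def2-SVP in the gas phase.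

What do N9-C1 and N8-C6 look like on the far side of the saddle point? 76% into the stretch of the path in which the bonds change, the electronic energy at B3LYP-D3(BJ)/def2-SVP in the gas phase stands at 0.8 kcal/mol below the complex of the two partners; N9-C1 is 1.60 Å long (bond order 0.88), N8-C6 is 2.00 Å long (0.61). At 76% of that stretch the path is not yet at its end: the energy there lies 28.1 kcal/mol above the minimum at the product end of the path. The step as a whole has a reaction energy in electronic energy between the minima at the two ends of the path at B3LYP-D3(BJ)/def2-SVP in the gas phase that comes to -28.9 kcal/mol.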